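Put yourselves in the forecaster's seat. What could it see? It saw the two structures, the bonds that change, the level, the medium and what was asked. What could it not see? Any number of the calculation: no energy, no length, no charge. So you start where it started, with the drawing.

The step is `O=[C:6]=[CH:2]F.COC[CH:8]=[O:9]>>COC[C@H:8]1[C@@H:2](F)[C:6](=O)[O:9]1`. Partner A is `O=[C:6]=[CH:2]F`, which bears C2 and C6, and partner B is `COC[CH:8]=[O:9]`, which bears C8 and O9. Read partner A along its chain: C2 carries the fluorine and a hydrogen, C2 is double-bonded to C6, and C6 is double-bonded to an oxygen. In partner B, C8 is the aldehyde carbon, double-bonded to O9, and it carries the methoxymethyl group. What has to happen? Two bonds form, C2-C8 and C6-O9. C2-C6 drops to a single bond, and C8-O9 drops to a single bond. The product, `COC[C@@H]1OC(=O)[C@@H]1F`, has a four-membered ring.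

Now follow the forecaster. It reasoned that the two bonds would form out of step. It judged that C6 would be strongly electrophilic and that O9 would be the best nucleophilic site of partner B. It expected the contact between those two atoms to develop first and most, and it expected C2 to reach toward C8 only later. The forecaster pictured C2-C8 still long at the transition state, and it pictured C6-O9 already substantially formed. It guessed a definite length for each of the two.

And the height of the barrier? The forecaster thought the fluorine on C2 would make the attack at C6 easier. It judged the aldehyde an ordinary partner. It argued that an uncatalysed reaction would have to pay for the loss of two pi systems and for closing a four-membered ring before the new bonds paid back. It expected a barrier that the fluorine would lower only somewhat, and it guessed a figure for that barrier.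

And the position along the path? The forecaster reasoned that such uneven bond formation would leave the transition state neither clearly early nor late, and it concluded that the position would be central.

Now open the calculation. How many stages does the path have? The path has a single stage. Go to the saddle point and look at the carbon-carbon contact: the optimised structure has C2-C8 measuring 2.33 Å at the transition state. The forecast of 2.30 Å for C2-C8 is 0.03 Å shorter than the calculated value and counts as a hit. The carbon-oxygen contact comes in with C6-O9 measuring 1.89 Å; the forecast of 1.85 Å for C6-O9 is 0.04 Å shorter than the calculated value and counts as a hit. Where do these two contacts end up? The ring itself has C2-C8 measuring 1.54 Å at the product end of the path and C6-O9 measuring 1.37 Å.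

Two terms before you go on: by bond order is meant the Wiberg bond order in the IAO basis, by charge the IAO charge, at B3LYP-D3(BJ)/def2-SVP. How far have the new bonds come at the saddle point? The two contacts carry a C2-C8 bond order of 0.24 at the transition state and a C6-O9 bond order of 0.34. The two drawn double bonds stand at a C2-C6 bond order of 1.39 and a C8-O9 bond order of 1.47. C2-C8 has covered 25% of the way to its product bond order, and C6-O9 has covered 32% of the way to its product bond order. The two forming bonds have made 29% of their change in bond order on average. That brings you to the look of the transition state: the blind forecast that the transition state would be central does not hold: this is an early transition state. Does charge pass between the partners? The calculation assigns a net charge of 0.01 e on partner A at the transition state and a net charge of -0.01 e on partner B at the transition state.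

Now look at the frontier orbitals. Partner A has the HOMO of partner A at -6.6 eV at B3LYP-D3(BJ)/def2-SVP and the LUMO of partner A at -2.3 eV at B3LYP-D3(BJ)/def2-SVP. Partner B has the HOMO of partner B at -6.9 eV at B3LYP-D3(BJ)/def2-SVP and the LUMO of partner B at -1.1 eV at B3LYP-D3(BJ)/def2-SVP. Which pairing has the smaller gap? The gap from the HOMO of partner B to the LUMO of partner A at B3LYP-D3(BJ)/def2-SVP, 4.7 eV, is smaller than the gap from the HOMO of partner A to the LUMO of partner B at B3LYP-D3(BJ)/def2-SVP, 5.5 eV.

Now to energies, with one convention for all that comes: barriers are counted from the separated molecules; unless something else is named they are given in electronic energy, in the gas phase, at ωB97M-V/def2-TZVP//B3LYP-D3(BJ)/def2-SVP. What does it cost to bring each partner to its geometry at the transition state? The electronic distortion energy of partner A at B3LYP-D3(BJ)/def2-SVP in the gas phase, 14.6 kcal/mol, is larger than that of partner B, 5.3 kcal/mol. And what happens between the two? The calculation finds an electronic interaction energy of -12.2 kcal/mol between the two distorted partners at the transition state at B3LYP-D3(BJ)/def2-SVP in the gas phase. How far apart do the two sides of the reaction lie? The ring closure carries a -46.0 kcal/mol reaction energy in electronic energy between the separate, relaxed molecules of the two sides at ωB97M-V/def2-TZVP//B3LYP-D3(BJ)/def2-SVP in the gas phase. What does a surrounding continuum do to the barrier? Going from the gas phase to the SMD (solvation model based on density) continuum model of acetonitrile at B3LYP-D3(BJ)/def2-SVP, in electronic energy, raises the barrier, counted from the separated molecules, by 1.1 kcal/mol, and going from the gas phase to the SMD (solvation model based on density) continuum model of toluene at B3LYP-D3(BJ)/def2-SVP, in electronic energy, moves the barrier, counted from the separated molecules, by 0.5 kcal/mol, which counts as about the same.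

Now the question you have been waiting for: how high is the barrier? The barrier in electronic energy above the separated molecules in the gas phase, always with the saddle point and the minima on both sides as optimised at B3LYP-D3(BJ)/def2-SVP, comes to 7.8 kcal/mol at B3LYP-D3(BJ)/def2-SVP, 6.1 kcal/mol at B3LYP-D3(BJ)/6-31G(d), 6.3 kcal/mol at PBE0-D3(BJ)/def2-SVP, 13.7 kcal/mol at ωB97X-D/6-311+G(d,p) and 11.6 kcal/mol at ωB97M-V/def2-TZVP. The blind forecast of 29.0 kcal/mol for the barrier in electronic energy above the separated molecules at ωB97M-V/def2-TZVP//B3LYP-D3(BJ)/def2-SVP in the gas phase lies 17.4 kcal/mol over the calculated value.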